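`CO[C@@H:6]1[C:9](=O)[CH:7]=[C:2]1C1CC1>>CO/[CH:6]=[C:2](/C1CC1)[CH:7]=[C:9]=O`

`CO[C@@H:6]1[C:9](=O)[CH:7]=[C:2]1c1ccc(Cl)cc1>>CO/[CH:6]=[C:2](/c1ccc(Cl)cc1)[CH:7]=[C:9]=O`

As drawn, from left to right, either reaction is an electrocyclic ring opening of a cyclobutenone to a vinylketene.

The single change between the two structures is the group on C2: a cyclopropyl group in the cyclopropyl member, a 4-chlorophenyl group in the 4-chlorophenyl member. Each reactant is a four-membered carbon ring, running from C6 through C9, C7 and C2 and back to C6. C9 is the carbonyl carbon, C7 carries one hydrogen, and C7-C2 is the ring double bond. C6 is a stereocentre with a methoxy group and a hydrogen. In both members, C9-C6 breaks and the ring opens; no bond forms between atoms that were unbonded. C7-C2 drops to a single bond. C9-C7 rises to a double bond, and C2-C6 rises to a double bond. The varied group is attached to C2, which is bonded to C6, one end of the breaking bond; C2 itself is neither end of that bond. In each open-chain product, C9 is doubly bonded to C7 and to its oxygen, forming the ketene unit. C2 carries the varied group and is joined by a single bond to C7, and the methoxy group stands on C6 at the far end of the new alkene.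

The energies in both media rest on the geometries optimised in the gas phase; gaps of 1.0 kcal/mol or less are left uncalled; all barriers here are electronic energies from one level, B3LYP-D3(BJ)/def2-SVP; both members' barriers are counted from the reactant at its lowest located minimum. The cyclopropyl member comes to a barrier of 34.3 kcal/mol in the gas phase, the 4-chlorophenyl member to one of 33.2 kcal/mol, a gap of 1.1 kcal/mol with the 4-chlorophenyl member as the lower. The barriers in a conductor-like polarizable continuum model of toluene are 34.7 kcal/mol for the cyclopropyl member and 33.9 kcal/mol for the 4-chlorophenyl member; at 0.8 kcal/mol apart the two are too close to call. Set against the gas phase, the conductor-like model of toluene moves the cyclopropyl member's barrier by +0.4 kcal/mol and the 4-chlorophenyl member's by +0.7 kcal/mol; the gap between the two, counted as the 4-chlorophenyl member's barrier less the cyclopropyl member's, changes from -1.1 kcal/mol to -0.8 kcal/mol, by 0.3 kcal/mol. Over 350 counted pairs, made of 307 reactions of this class, the sizes of the moves have these medians: 0.8 kcal/mol for a barrier, 0.2 kcal/mol for a gap; for eight of ten gaps the move is 0.4 kcal/mol or less; of the 237 pairs whose gap is called in the gas phase, the order in the conductor-like model of toluene is the same in 224, the reverse in none and too close to call in 13; this pair is among those counted. As for a further pair of this class, the gap in the conductor-like model of toluene is usually found within 0.4 kcal/mol of the gap in the gas phase; against a gap's 0.2 kcal/mol, a barrier's own median move is 0.8 kcal/mol: twice as much or more; these numbers leave aside how near the continuum model comes to the truth. With 0.3 kcal/mol, the move of this pair's gap lies within the allowance of 0.4 kcal/mol; and the order that is called in the gas phase cannot be called in the conductor-like model of toluene.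

How often such an estimate holds was counted on some computed cases of the class; for further cases it may hold less often.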